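`[Pd+:3]([c:2]1c(CC=C)c(C#Cc2ccc(cc2)CCC(=O)O)ccn1)(<-[OH:1][B-:6](O)(O)[c:5]1cccs1)<-[P:4](C(C)(C)C)(C(C)(C)C)C(C)(C)C`

Start with what stays the same on both sides of the step. Palladium keeps a phosphine and a pyridine ring held through C2, the carbon beside the ring nitrogen. That ring keeps its allyl group on the neighbouring carbon, and the carbon after that keeps an alkyne leading to a benzene ring, with a propanoic acid chain at the far end of it. Here is the step: `[Pd+:3]([c:2]1c(CC=C)c(C#Cc2ccc(cc2)CCC(=O)O)ccn1)(<-[OH:1][B-:6](O)(O)[c:5]1cccs1)<-[P:4](C(C)(C)C)(C(C)(C)C)C(C)(C)C>>[Pd:3](<-[OH:1][B:6](O)O)([c:2]1c(c(ccn1)C#Cc1ccc(cc1)CCC(O)=O)CC=C)(<-[P:4](C(C)(C)C)(C(C)(C)C)C(C)(C)C)[c:5]1cccs1`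

The step is the transmetalation of an aryl boronate to palladium. The phosphine is tri-tert-butylphosphine, bound through P4. The neural network potential OrbMol v2 produced both geometries and energies.

Now read the two centres. Before the arrow, palladium carries a positive charge and boron a negative one, and both charges are gone after it. B6 holds four groups at the start: two hydroxy groups, the hydroxy oxygen O1, which also gives its electrons to palladium, and a thiophene ring attached at C5. After the arrow, B6 holds three oxygens, and O1 still sits on palladium. Which group moves, then? The thiophene ring does. The bond Pd3-C5 is completed, and C5-B6 is lost.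

What does the drawing leave open? Does the thiophene carbon wait at a distance from the metal? C5 already touches Pd3 at the start, though the drawing shows no bond between the two. How far does the new bond travel? In the starting form Pd3-C5 is 2.37 Å, at the top of the barrier 2.16 Å, in the final form 2.04 Å. And the old bond? C5-B6 passes from 1.66 Å in the starting form to 2.00 Å at the top of the barrier. How does the thiophene carbon lean between its two partners? The angle Pd3-C5-B6 runs from 86° in the starting form to 80° at the top of the barrier. What happens to the oxygens on boron? At the top of the barrier the sum of the three oxygen-boron-oxygen angles at B6 comes to 342°; it is 331° in the starting form and 360° in the final form. Does the phosphine stay put? Pd3-P4 moves from 2.36 Å through 2.40 Å at the top of the barrier to 2.48 Å. Which groups face each other on the metal? Around Pd3, C5 faces P4 and O1 faces C2 at the top of the barrier; the angle P4-Pd3-C5 goes from 173° at the top of the barrier to 175° in the final form.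

The potential was fitted to ωB97M-V/def2-TZVPD. Now turn to the energies. The measure is gas-phase electronic energy, from the starting form. To cross the step, you climb a barrier of 7.5 kcal/mol. The path started from a single starting conformer. The step ends 4.1 kcal/mol below its start, and from there you face a return barrier of 11.6 kcal/mol. No further arrangement of the groups round palladium was computed.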